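`C[C:6]1=[C:7](F)[CH2:9][C:8](=O)[O:3][CH2:4]1>>C[C:6]([C:7](F)=[CH2:9])=[CH2:4].O=[C:8]=[O:3]`

`CCOC(=O)[C:7]1=[C:6](C)[CH2:4][O:3][C:8](=O)[CH2:9]1>>CCOC(=O)[C:7]([C:6](C)=[CH2:4])=[CH2:9].O=[C:8]=[O:3]`

Each of the two reactions drawn here, read from left to right, is a retro-hetero-Diels-Alder loss of carbon dioxide from a 3,6-dihydro-2-pyranone to a diene.

The ring stays the same in both reactions: the fluoro member and the ethoxycarbonyl member each start from a six-membered ring that holds one oxygen atom, one carbonyl carbon and one carbon-carbon double bond. Walk round it from the double bond. C6 carries a methyl group and is double-bonded to C7; C7 is joined to the methylene carbon C9; C9 to the carbonyl carbon C8; C8 to the ring oxygen O3; O3 to the methylene carbon C4; and C4 closes the ring at C6. In both members C9-C8 breaks and C4-O3 breaks, and no new bond forms between atoms that were unconnected. In the same step, C9-C7 rises to a double bond, C6-C4 rises to a double bond, C7-C6 drops to a single bond and O3-C8 rises to a double bond. The one change is the group on C7: a fluorine atom in the fluoro member, an ester joined through its carbonyl carbon in the ethoxycarbonyl member. C7 keeps all three of its neighbours and is bonded directly to C9, one end of the broken C9-C8 bond. The products are carbon dioxide, built from C8, O3 and the carbonyl oxygen, and an open-chain diene running C9, C7, C6, C4, with the methyl group on C6 and the varied group on C7.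

At 1.0 kcal/mol or less a gap counts as too close to call; one set of geometries, from B3LYP-D3(BJ)/def2-SVP, serves both levels; the numbers compared are electronic energies in the gas phase; either member's barrier starts from the reactant at its lowest located minimum.

The fluoro member comes to a barrier of 39.3 kcal/mol at B3LYP/def2-SVP, the ethoxycarbonyl member to one of 45.6 kcal/mol; the gap is 6.3 kcal/mol, and the lower barrier is the fluoro member's.

At B3LYP-D3(BJ)/def2-SVP the barrier is 38.5 kcal/mol for the fluoro member and 44.7 kcal/mol for the ethoxycarbonyl member; between the two lies a gap of 6.2 kcal/mol, the fluoro member being the lower.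

The change from B3LYP/def2-SVP to B3LYP-D3(BJ)/def2-SVP moves the fluoro member's barrier by -0.8 kcal/mol and the ethoxycarbonyl member's by -0.9 kcal/mol; the gap, the ethoxycarbonyl member's barrier less the fluoro member's, goes from +6.3 kcal/mol to +6.2 kcal/mol: a move of 0.1 kcal/mol.

Over 387 counted pairs, made of 306 reactions of this class, barriers move by 0.9 kcal/mol in the median, gaps by 0.4 kcal/mol, each taken without its sign; in eight of ten pairs the gap moves by 1.0 kcal/mol at most; among the 253 pairs with a called gap at B3LYP/def2-SVP the order is the same at B3LYP-D3(BJ)/def2-SVP for 236, the other way round for none and too close to call for 17; the count holds this pair too.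

Turning to a further pair of the class, carry the gap over from B3LYP/def2-SVP to B3LYP-D3(BJ)/def2-SVP unchanged and allow 1.0 kcal/mol, which covers eight cases of ten; a single barrier is another matter: its median move, 0.9 kcal/mol, is at least twice the gap's, 0.4 kcal/mol; these numbers leave aside how near either level comes to the truth.

This pair's gap moves by 0.1 kcal/mol, within the 1.0 kcal/mol that eight of ten keep; the pair's order holds: the fluoro member has the lower barrier at B3LYP/def2-SVP and at B3LYP-D3(BJ)/def2-SVP.

How often such an estimate holds was counted on some computed cases of the class; for further cases it may hold less often.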